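`Br[C:2]#[N+:1][O-:4].CO/[CH:5]=[CH:6]/C=O`

Notes to self on this pair. Bromine sits on C2 of the dipole `[O-:4][N+:1]#[C:2]Br` in both reactions, and the partner is an alkene with C5 and C6 as its two carbons. C6 carries the aldehyde group in both. C5 carries the group that varies: a methoxy group in `CO/[CH:5]=[CH:6]/C=O`, a 2-furyl ring in `O=C/[CH:6]=[CH:5]/c1ccco1`. Two bonds form, C2-C5 and O4-C6, and a ring of five atoms closes. C5-C6 drops to a single bond, and C2-N1 goes from triple to double as drawn. The one change therefore stands directly on an atom that picks up a new bond.

The forecaster reasoned that the methoxy group would donate strongly into C5 and polarize the double bond. It mistakenly expected C5 to become electron-rich and C6 electron-poor, whereas the methoxy and aldehyde groups make C6 the electron-rich carbon and C5 the electron-poor one. From that mistaken premise, the forecaster argued that C5 would pair with the electrophilic end C2 and C6 with the nucleophilic end O4. The forecaster thought the 2-furyl ring would be a weaker donor and would polarize the double bond less. It also reasoned that bonding at C5 would take that carbon out of conjugation with the ring. The forecaster concluded that the methoxy member would have the lower barrier and named a gap.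

Unless something else is named, an energy here is an electronic energy at ωB97M-V/def2-TZVP on geometries from B3LYP-D3(BJ)/def2-SVP in the gas phase, and a barrier is counted from the separated molecules. The blind forecast that the methoxy member would have the lower barrier does not hold: the barrier in electronic energy above the separated molecules at ωB97M-V/def2-TZVP//B3LYP-D3(BJ)/def2-SVP in the gas phase for the methoxy member, 14.5 kcal/mol, is higher than that for the 2-furyl member, 10.4 kcal/mol. On the size of the gap, the blind forecast of 2.0 kcal/mol for the gap by which the methoxy member would lie below the other, both barriers taken in electronic energy above the separated molecules at ωB97M-V/def2-TZVP//B3LYP-D3(BJ)/def2-SVP in the gas phase, came out 6.1 kcal/mol too large. Put as one figure from the calculation, the barrier in electronic energy above the separated molecules at ωB97M-V/def2-TZVP//B3LYP-D3(BJ)/def2-SVP in the gas phase of the 2-furyl member lies 4.1 kcal/mol below that of the methoxy member.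

Now the two transition states. The charges are IAO charges and the bond orders are of Wiberg's kind, in the IAO basis, at B3LYP-D3(BJ)/def2-SVP. The transition state is early in both members. The group stands on C5. The bond to ask about now is C2-C5, and in the calculation C2-C5 at the transition state of the 2-furyl member, 2.17 Å, is longer than that bond at the transition state of the methoxy member, 2.11 Å. Then comes O4-C6, at the carbon with the aldehyde group. The optimised structures have C2-C5 at 2.11 Å and O4-C6 at 2.36 Å at the transition state of the methoxy member, beside C2-C5 at 2.17 Å and O4-C6 at 2.34 Å at the transition state of the 2-furyl member. Across the rest of the dipole, the two members are about the same in the O4-C6 distance, the charge on C2 and the charge on O4, all at the transition state.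

At the end of the step stands the finished ring, and the reaction energy in electronic energy between the separate, relaxed molecules of the two sides at ωB97M-V/def2-TZVP//B3LYP-D3(BJ)/def2-SVP in the gas phase for the methoxy member, -45.1 kcal/mol, is higher than that for the 2-furyl member, -48.8 kcal/mol. The energies of the geometry step itself come next: the barrier in electronic energy above the separated molecules at B3LYP-D3(BJ)/def2-SVP in the gas phase for the methoxy member, 8.7 kcal/mol, is higher than that for the 2-furyl member, 5.8 kcal/mol.

That leaves the two alkene carbons at the transition state. On the carbon bearing the varied group, the charge on C5 at the transition state of the 2-furyl member, -0.13 e, is more negative than that at the transition state of the methoxy member, 0.09 e. On the carbon bearing the aldehyde group, the charge on C6 at the transition state of the 2-furyl member, -0.16 e, is more positive than that at the transition state of the methoxy member, -0.22 e.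

Which charge at the transition state goes along with the barrier in this pair?

In this pair the lower barrier in electronic energy above the separated molecules at ωB97M-V/def2-TZVP//B3LYP-D3(BJ)/def2-SVP in the gas phase goes with the less negative charge on C6 at the transition state.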